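Start with the groups at the reacting atoms in `C[N:8](O)[C:3](=O)C[C:9](N)=[O:1]>>C[N:8](O)[C@:9]1(N)C[C:3](=O)[O:1]1`. What does C3 bear? A carbonyl oxygen, a methylene carbon and N8, and N8 in turn carries a methyl group and a hydroxyl group. What does C9 bear? The carbonyl oxygen O1, an amino group and that same methylene carbon. What is called its class here: steps of two public data sets, computed anew, whose bonds form, break and change in order between the same elements and in the same pattern as this one's.

So what is this molecule? You are looking at two amide groups joined through one methylene carbon. C3 is the carbonyl carbon of the amide whose nitrogen, N8, bears the methyl and hydroxyl groups. C9 is the carbonyl carbon of the primary amide, with its amino group.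

Which bonds change? Two bonds form and one breaks. The N8-C3 bond breaks and the N8-C9 bond forms, so N8 passes from one carbonyl carbon to the other and takes its methyl and hydroxyl groups along. The C3-O1 bond forms in the same step, and C9-O1 drops to a single bond. O1 stays on C9 and is now bonded to C3 as well. Which atoms make up the saddle point's ring? N8, C9, O1 and C3 are the reacting atoms, and at the saddle point they form a ring of four atoms.

And the product? What is new in it is a four-membered lactone ring of C9, O1, C3 and the methylene carbon. C3 now bears O1 where N8 stood, beside its carbonyl oxygen, while C9 carries N8, the amino group, O1 and the methylene carbon, each by a single bond. Count the atoms on both sides and you find that reactant and product are isomers.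

The geometries come from B3LYP-D3(BJ)/def2-SVP; the barriers, electronic energies in the gas phase, count from the minimum at the reactant end of the path. At M06-2X/def2-TZVP this step's barrier is 72.6 kcal/mol, at ωB97M-V/def2-TZVP 70.2 kcal/mol: a move by -2.4 kcal/mol. Over 96 steps of the class, computed alike, that change has a median of -0.6 kcal/mol; its middle eight tenths run from -2.4 kcal/mol to +0.5 kcal/mol: this step lies at the lower edge of that span. For a next step of this class computed alike: add the class's median to the barrier at M06-2X/def2-TZVP and allow for 1.8 kcal/mol: in eight of ten or more of these steps the sum lay that near the barrier at ωB97M-V/def2-TZVP. For this step the sum is 72.0 kcal/mol and the barrier at ωB97M-V/def2-TZVP 70.2 kcal/mol: 1.8 kcal/mol apart, within the allowance; with nothing added the two barriers lie 2.4 kcal/mol apart; this step is itself among the 96 steps counted.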